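What does swapping the methyl group on the alkene for a methoxymethyl group do to the barrier of this cycloaddition?

Let us start with the drawing. The methoxymethyl member is `CC(=O)/[CH:7]=[N+:4](\C)[CH2-:1].COC[CH:8]=[CH2:5]>>COC[C@@H:8]1[CH2:1][N:4](C)[C@@H:7](C(C)=O)[CH2:5]1`. The dipole `[CH2-:1]/[N+:4](C)=[CH:7]/C(C)=O` has a methylene end at C1, a methyl group on N4 and an acetyl group on C7. The alkene `[CH2:5]=[CH:8]COC` has a methylene end at C5, and C8 carries the methoxymethyl group. In the methyl member the alkene is `[CH2:5]=[CH:8]C`, C8 carries a methyl group, and the dipole is the same molecule. Two bonds form, C7-C5 and C1-C8. The product has a five-membered ring, `COC[C@H:8]1[CH2:5][C@H:7](C(C)=O)[N:4](C)[CH2:1]1`. The change stands directly on C8, an atom that gains a bond, and the new feature of the group is an ether oxygen on the carbon attached to C8.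

Now, what could one reason from those structures alone? The forecaster judged both groups to be saturated carbon substituents with similar effects on the alkene orbitals. The forecaster expected the oxygen to weaken the donor character of the alkene slightly and to nudge the barrier up. The forecaster expected the ether oxygen to tip the balance all the same. Its lone pair should settle into a weak contact with the cationic iminium fragment in the transition state. The forecaster thought that a plain methyl group would have no such contact. The methoxymethyl arm should also add some dispersion attraction. The forecaster concluded that the methoxymethyl member would have the lower barrier. The forecaster guessed a size for that gap.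

What follows is electronic energy at ωB97M-V/def2-TZVP on geometries from B3LYP-D3(BJ)/def2-SVP in the gas phase, with each barrier counted from the separated molecules, wherever nothing else is named. The blind forecast that the methoxymethyl member would have the lower barrier holds: the barrier in electronic energy above the separated molecules at ωB97M-V/def2-TZVP//B3LYP-D3(BJ)/def2-SVP in the gas phase for the methyl member, 5.0 kcal/mol, is higher than that for the methoxymethyl member, 3.5 kcal/mol. Going from one member to the other, the barrier in electronic energy above the separated molecules at ωB97M-V/def2-TZVP//B3LYP-D3(BJ)/def2-SVP in the gas phase of the methoxymethyl member lies 1.5 kcal/mol below that of the methyl member. On the size of that gap, the blind forecast of 1.3 kcal/mol for the gap by which the methoxymethyl member would lie below the other, both barriers taken in electronic energy above the separated molecules at ωB97M-V/def2-TZVP//B3LYP-D3(BJ)/def2-SVP in the gas phase, came out 0.2 kcal/mol too small, which counts as a hit.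

Next, look at each member's transition state. Each is exo. The varied group stands on C8. The bond to ask about next is C1-C8, and then C7-C5. How far has each one come? Bond orders are Wiberg bond orders in the IAO basis, at B3LYP-D3(BJ)/def2-SVP. The two members are about the same in the mean share of their change in bond order that the two forming bonds have made, the share of its change in bond order that C7-C5 has made, the share of its change in bond order that C1-C8 has made and the synchronicity, all at the transition state. As for the position on the path, the transition state is early in both members.

Now the end of the step. The reaction energy in electronic energy between the separate, relaxed molecules of the two sides at ωB97M-V/def2-TZVP//B3LYP-D3(BJ)/def2-SVP in the gas phase for the methyl member, -60.8 kcal/mol, is higher than that for the methoxymethyl member, -62.1 kcal/mol.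

Finally, look at the energies at the level of the geometries themselves. There, the barrier in electronic energy above the separated molecules at B3LYP-D3(BJ)/def2-SVP in the gas phase for the methoxymethyl member, 0.3 kcal/mol, is lower than that for the methyl member, 1.8 kcal/mol.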